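A: Start with the groups in `C[C:6](=[O:7])[O:4][C@@H:8]1C(NC(=O)c2ccccc2O)=CC(=O)[C@H]2O[C@H:1]21>>C[C:6]([OH:7])=[O:4].O=C(NC1=CC(=O)[C@H]2O[C:1]2=[CH:8]1)c1ccccc1O`. C8 carries the acetate through O4, and it bonds to the ring carbon that bears the amide nitrogen. Its neighbour C1 carries H1 and belongs to the three-membered ring with oxygen. Both carbons sit in a six-membered ring that also holds a carbonyl group and a carbon-carbon double bond. In the acetate, C6 bears O7 as its carbonyl oxygen and O4 as its ester oxygen.

B: What differs on the right-hand side?

A: This is a loss of acetic acid from an acetate. O7-H1 forms. O4-C8 and C1-H1 break. C6-O7 falls to a single bond, C6-O4 becomes double, and C8-C1 becomes double. The three-membered ring with oxygen remains in the product.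

B: The oxygen that takes H1 belongs to the same acetate that is bonded to C8. What is open, then, is the geometry at the saddle point. Does H1 sit nearer C1 or O7 there? How far is O4 from C8?

A: The computation returns O4-C8 of length 1.44 Å at the path's start and C1-H1 measuring 1.09 Å at the start of the path. Next come 1.22 Å for O7-H1 and 2.21 Å for O4-C8 and 1.39 Å for C1-H1 in the transition structure. Beside them stands O7-H1 measuring 0.98 Å in the path's last minimum.

B: How much bonding do those three atom pairs share at that geometry?

A: GFN2-xTB supplied the Wiberg bond orders. Here we have a C1-H1 bond order of 0.35 in the transition state, an O7-H1 bond order of 0.48 and an O4-C8 bond order of 0.16.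

B: And what about the three bonds between heavier atoms, C6-O7, C6-O4 and C8-C1?

A: Those carry a C6-O7 bond order of 1.36, a C6-O4 bond order of 1.53 and a C8-C1 bond order of 1.41.

B: How high is the barrier to reach that structure?

A: As for energies, the scale is gas-phase electronic energy, from the minimum at the start of the path. The neural network potential OrbMol v2 supplied both energies and geometries. The potential stands in for ωB97M-V with def2-TZVPD. The electronic energies were corrected by a small network taught on like steps at the potential's target DFT level. The step has a barrier that comes to 70.5 kcal/mol. The barrier comes from one starting conformer.

B: And how do the two sides compare?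

A: The calculation finds a reaction energy of 37.4 kcal/mol from start to end of the path, with the products together as one complex. The electronic energies include no zero-point energy, and a hydrogen moves in this step. Not drawn is a hydrogen bond at the transition state and at the end, from a hydrogen on nitrogen to O4.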